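What does this step do to its atoms, and how far does its barrier depend on the calculation behind it?

Let us start with the drawing and read off what sits at each reacting atom: `C[C:4](=O)[O:5]/[C:3](C)=[CH:2]\[C:8](c1cccnc1)=[O:6]>>C[C:4](=O)[O:6]/[C:8](c1cccnc1)=[CH:2]\[C:3](C)=[O:5]`. As drawn, from left to right, this step is a 1,5-shift of an acyl group between the two oxygens of an enol ester of a 1,3-dicarbonyl compound.

In the reactant, C4 is the carbonyl carbon of the acyl group: it bears a methyl group, its own carbonyl oxygen, which carries no label, and O5. O5 links that acyl group to C3, and C3 also bears a methyl group and is double-bonded to C2. C2 bears one hydrogen and is joined by a single bond to C8. C8 is a ketone carbon: it is double-bonded to O6 and bears a pyridine ring through a ring carbon. On the double bond between C3 and C2, O5 and C8 stand on the same side as drawn, and the chain O5, C3, C2, C8, O6 has the two oxygens at its ends. The pyridine ring lies outside the labelled atoms and is drawn alike on both sides.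

Now the changes. C4 must exchange one oxygen for the other: the new O6-C4 bond forms, and the O5-C4 bond breaks. The rest of the change lies in the chain between the two oxygens. The C2-C3 bond drops to a single bond, and the C8-C2 bond rises to a double bond. The O6-C8 bond drops to a single bond, and the C3-O5 bond rises to a double bond. New in the product are the ester link at O6, which now bears the acyl group, and a ketone at C3. C8 now carries O6, the pyridine ring and its double bond to C2.

Both barriers are electronic energies in the gas phase, counted from the reactant at its lowest located minimum, on geometries from B3LYP-D3(BJ)/def2-SVP. -0.2 kcal/mol: by so much this step's barrier moves from B3LYP-D3(BJ)/def2-SVP, 12.1 kcal/mol, to B3LYP-D3(BJ)/def2-TZVP, 11.9 kcal/mol. Over 160 steps of the class, computed alike, that change has a median of -0.1 kcal/mol; its middle eight tenths run from -0.5 kcal/mol to +0.7 kcal/mol: this step lies inside that span. Between B3LYP-D3(BJ)/def2-SVP and B3LYP-D3(BJ)/def2-TZVP the class's median move is small, -0.1 kcal/mol: on a next step of this class computed alike it is the allowance that counts: 0.8 kcal/mol around the barrier at B3LYP-D3(BJ)/def2-SVP with the median added, as in eight of ten or more of these steps. On this step itself 12.1 kcal/mol with the median added gives 12.0 kcal/mol, 0.1 kcal/mol from the 11.9 kcal/mol at B3LYP-D3(BJ)/def2-TZVP: within that allowance.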